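Student: How do this hydroxy epoxide and propene end up as one open-chain product in one step, and what does that step cost?

Begin with the drawn structures. The reactants are `C[CH:4]1O[C:7]1(O)[CH3:8]` and `C[CH:6]=[CH2:1]`. In the epoxide, C4 and C7 are the two carbon atoms of a three-membered ring whose third member is oxygen. C4 carries a methyl group and one hydrogen. C7 carries a hydroxyl group and the methyl carbon C8, and H8 is one of the hydrogens on C8. In propene, C1 is the methylene end of the double bond and C6 is the inner carbon, which bears a methyl group.

Now set the product `C[CH:6]([CH3:1])[CH:4](C)O[C:7](O)=[CH2:8]` beside them. C4-C6 is a new bond between the two molecules, and C1-H8 is a new bond that turns C1 into a methyl carbon. C8-H8 breaks and so does C4-C7, which opens the small ring while the oxygen keeps both of its carbon neighbours. C7-C8 rises to a double bond, and C6-C1 drops to a single bond. The reacting atoms C1, H8, C8, C7, C4 and C6 form a ring of six atoms at the transition state.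

Two questions arise from this. How long are the four forming and breaking bonds at the saddle point? Has the hydrogen shift come as far there as the carbon-carbon bond between the partners?

Bond orders (Wiberg, IAO basis) and IAO charges are ours, at B3LYP-D3(BJ)/def2-SVP on the geometries of the RGD1 data set. The saddle point and the energies are that set's own: electronic energies at B3LYP-D3/TZVP in the gas phase, each side as the set optimised it, each molecule on its own. The set assigned the saddle point to this reaction with a trained classifier, and it reports no path followed from it at a DFT level.

The optimised saddle point has 1.31 Å for C1-H8 and 2.33 Å for C4-C6 and 1.49 Å for C8-H8 and 1.84 Å for C4-C7 at the transition state. On the hydrogen, held between two carbon atoms: C8-H8 and C1-H8 are about equally far along at the transition state. On the two new bonds: at the transition state, C1-H8 is further along than C4-C6, and in shares, C1-H8 has made 57% of its change in bond order at the transition state, while C4-C6 has made 39% of its change in bond order. For the ring bond, C4-C7 has made 50% of its change in bond order. Which side does the saddle point look like? By the bond orders, the transition state is central.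

How high is the climb? The calculation finds a barrier of 64.9 kcal/mol above the separate reactants. Comparing the two sides yields a -26.5 kcal/mol reaction energy. The way back meets a 91.4 kcal/mol reverse barrier above the product.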